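Notes to self on the cycloaddition `C1CC1[C:6]#[N+:8][O-:1].O=C[C:9](Cl)=[CH2:5]>>O=C[C@@:9]1(Cl)[O:1][N:8]=[C:6](C2CC2)[CH2:5]1`, forecast first and calculation after. The forecaster thought at once of a dipole adding across a terminal alkene in a single ring-closing event. Names before anything else: partner A is `[O-:1][N+:8]#[C:6]C1CC1`, which bears O1, C6 and N8, and partner B is `[CH2:5]=[C:9](Cl)C=O`, which bears C5 and C9. From the drawings alone, C6-C5 forms and O1-C9 forms, and the product carries a ring of five atoms that holds O1, N8, C6, C5 and C9. C9 keeps its chlorine and its aldehyde group, C5 is a plain methylene end, and C6 keeps its cyclopropyl group.

The forecaster reasoned that the aldehyde group, conjugated with the alkene, should make partner B a better electrophile toward the carbon end of the dipole. It reasoned that cycloadditions of this sort should cost a limited climb, and it expected the chlorine on C9 and the cyclopropyl group on C6 to add something to it. For the geometry, the forecaster argued that the bond at the unsubstituted terminal carbon should have the better orbital pairing and should be the shorter of the two at the saddle point. The bond from oxygen to the fully substituted carbon was expected to trail and to stay longer. The forecaster judged that both contacts would still be well away from their product lengths, and it pictured the dipole as only partly bent. From that, and from the heat that the ring closure was expected to release, the forecaster concluded that the saddle point would sit toward the reactant side.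

Now the calculation, geometry before energy. At the saddle point the reacting atoms form a ring of five atoms, with partner B in the s-cis shape, and there is a single imaginary frequency of 387i cm-1. The carbon-carbon contact comes out as C6-C5 at 2.11 Å at the transition state. The forecast of 2.20 Å for C6-C5 was 0.09 Å too long, which counts as a hit. For reference, the finished bond has C6-C5 at 1.50 Å at the product end of the path. The oxygen end is next: the optimised structure has O1-C9 at 2.47 Å at the transition state. On that distance, the forecast of 2.55 Å for O1-C9 was 0.08 Å too long, which counts as a hit. The ring in the product shows O1-C9 at 1.40 Å at the product end of the path.

How far along are the two bonds? A convention to fix before going on: the bond orders are of Wiberg's kind, in the IAO basis and the charges are IAO charges, at B3LYP-D3(BJ)/def2-SVP. By that measure C6-C5 has covered 34% of the way to its product bond order at the transition state, and O1-C9 has covered 15% of the way to its product bond order. In the motion across the saddle point, of the stretching of the two forming bonds in the imaginary mode, C6-C5 makes up 77%. The old multiple bonds still show a C6-N8 bond order of 2.07 at the transition state and a C5-C9 bond order of 1.55. As an overall figure, the two forming bonds have made 24% of their change in bond order on average. Concerning the place of the saddle point on the path: the blind forecast that the transition state would be early holds: this is an early transition state.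

Charge flow, for my own bookkeeping: partner A has given up 0.06 e of charge at the transition state. O1 is the atom worth noting, with O1 with a charge of -0.39 e at the reactant end of the path against O1 with a charge of -0.30 e at the transition state.

Energies come at the end. Convention for these notes: unless something else is named, an energy here is an electronic energy with zero-point energy at ωB97M-V/def2-TZVP on geometries from B3LYP-D3(BJ)/def2-SVP in the gas phase, and a barrier is counted from the separated molecules. The ring closure comes with a reaction energy in electronic energy with zero-point energy between the separate, relaxed molecules of the two sides at ωB97M-V/def2-TZVP//B3LYP-D3(BJ)/def2-SVP in the gas phase that comes to -47.9 kcal/mol. The climb to the saddle point is a barrier in electronic energy with zero-point energy above the separated molecules at ωB97M-V/def2-TZVP//B3LYP-D3(BJ)/def2-SVP in the gas phase that comes to 10.0 kcal/mol. Here the blind forecast of 13.5 kcal/mol for the barrier in electronic energy with zero-point energy above the separated molecules at ωB97M-V/def2-TZVP//B3LYP-D3(BJ)/def2-SVP in the gas phase was 3.5 kcal/mol too high.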